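`C[C:4](N)=[O:3].C[C:6](=O)[O:7]O`

Let us put the bond changes on the board. O7-C4 forms, C6-O3 forms, and C6-O7 breaks. C4-O3, drawn double in the amide, drops to a single bond.

The two molecules are `C[C:4](N)=[O:3]` and `C[C:6](=O)[O:7]O`. In the amide, C4 carries a methyl group, an amino group and the carbonyl oxygen O3. In the peracid, C6 is the acyl carbon, and O7 links it to the hydroxyl oxygen. We read the product as `C[C:6](=O)[O:3][C@:4](C)(N)[O:7]O`: the acetyl group now hangs on O3, the hydroperoxy group is attached to C4 through O7, and C4 has four single bonds. The acyl carbon trades one oxygen for another, while O7 finds C4.

What does the saddle point look like? The reacting atoms C4, O3, C6 and O7 form a ring of four atoms there. We located it, with the minima on both sides, at B3LYP-D3(BJ)/def2-SVP; the remaining levels are single points on those structures.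

How high is the climb through this four-membered arrangement, and what number does each level attach to it? We need a convention before any number goes on the board: barriers are counted from the separated molecules; unless something else is named they are given in electronic energy, in the gas phase, at B3LYP-D3(BJ)/def2-SVP. For the geometry's own level we write down a barrier in electronic energy above the separated molecules at B3LYP-D3(BJ)/def2-SVP in the gas phase that comes to 30.5 kcal/mol.

Now we keep the basis set and take the level without the correction term, where the single points yield a barrier in electronic energy above the separated molecules at B3LYP/def2-SVP//B3LYP-D3(BJ)/def2-SVP in the gas phase that comes to 36.3 kcal/mol. Set against our starting value, going from B3LYP-D3(BJ)/def2-SVP to B3LYP/def2-SVP//B3LYP-D3(BJ)/def2-SVP, in electronic energy in the gas phase, raises the barrier, counted from the separated molecules, by 5.8 kcal/mol.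

Then we turn to the remaining level on our list, for which the calculation returns a barrier in electronic energy above the separated molecules at M06-2X/def2-TZVP//B3LYP-D3(BJ)/def2-SVP in the gas phase that comes to 36.1 kcal/mol. Against the geometry's own level, going from B3LYP-D3(BJ)/def2-SVP to M06-2X/def2-TZVP//B3LYP-D3(BJ)/def2-SVP, in electronic energy in the gas phase, raises the barrier, counted from the separated molecules, by 5.6 kcal/mol.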